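`O=[C:2]1[CH2:5]/[C:3](=C/c2ncco2)[O:6]1`

C5-C2 and O6-C3 are the bonds that have to break in `O=[C:2]1[CH2:5]/[C:3](=C/c2ncco2)[O:6]1>>O=[C:2]=[O:6].C(c1ncco1)=[C:3]=[CH2:5]`. As drawn, from left to right, this step is a loss of carbon dioxide from a 4-alkylidene beta-lactone to an allene. The reactant holds a four-membered ring of C2, C5, C3 and O6, in which O6 joins C2 to C3 and C5 closes the other side. C2 bears no hydrogen: beside its two ring partners, it carries a doubly bonded oxygen outside the ring. C5 is a methylene carbon with two hydrogens. C3 also bears no hydrogen, and its double bond runs to a carbon outside the ring. That outer carbon has one hydrogen and an oxazole ring, attached through the oxazole carbon that stands between the ring nitrogen and the ring oxygen. Two molecules stand on the product side. One is carbon dioxide, with C2 between O6 and the carbonyl oxygen. The other is the allene, with C3 as its middle carbon, C5 as its methylene end and the oxazole-bearing carbon at the other end. Neither product holds a bond between two atoms that are unbonded in the reactant. C2-O6 rises to a double bond in carbon dioxide, and C5-C3 rises to a double bond in the allene. The comparison is of electronic energies in the gas phase; the geometries come from B3LYP-D3(BJ)/def2-SVP and stay the same at both levels; by reaction energy is meant the difference between the separate, relaxed molecules of the two sides. From B3LYP-D3(BJ)/def2-SVP to B3LYP-D3(BJ)/def2-TZVP this step's reaction energy goes from 0.7 kcal/mol to -5.1 kcal/mol; that is a shift of -5.8 kcal/mol; so the reaction energy changes sign with the level. Over 60 counted steps of this class, the same change of level shifts the reaction energy by -6.2 kcal/mol in the median, by -7.3 kcal/mol to -5.8 kcal/mol in eight of ten; among those counted, this step lies at the upper end of that span. With a further step of this class in hand, its reaction energy at B3LYP-D3(BJ)/def2-SVP less 6.2 kcal/mol stands for the one at B3LYP-D3(BJ)/def2-TZVP, with a margin of 1.1 kcal/mol (how far the span above reaches from its median); the margin is on the shift between the two levels alone, not on how accurate either level is. For this step the rule yields 0.7 kcal/mol less 6.2 kcal/mol, that is -5.5 kcal/mol; the value computed at B3LYP-D3(BJ)/def2-TZVP is -5.1 kcal/mol; the difference, 0.4 kcal/mol, is inside the margin.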